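In `C/[CH:2]=[N+:3]1/CCC(=O)[N-:5]1`, C2 carries a methyl group and one hydrogen and is doubly bonded to N3, which bears the formal positive charge. N5 is bonded directly to N3, bears the formal negative charge and is attached to the carbonyl carbon; both nitrogens belong to a ring that also holds two methylene groups. In `C[N:9]=[CH2:1]`, C1 is a methylene end, doubly bonded to N9, and N9 carries a methyl group. The drawn product is `C[C@H:2]1[N:3]2CCC(=O)[N:5]2[N:9](C)[CH2:1]1`. Here C2 is bonded to C1 and N5 is bonded to N9, so a new ring runs through C2, N3, N5, N9 and C1. Reading the two sides against each other, C2-C1 forms and N5-N9 forms, while C2-N3 drops to a single bond and C1-N9 drops to a single bond. The step drawn here, read from left to right, is a 1,3-dipolar cycloaddition of an azomethine imine to an imine. This way round is one of two ways in which these two partners could add; calculation alone does not settle which way such partners take in an experiment. The path treated here runs through an exo transition state.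

How high is the saddle point between these two sides? From which starting point is that height counted, and how far does the number move with the method and the surroundings? Throughout, energies are given in electronic energy at ωB97M-V/def2-TZVP//B3LYP-D3(BJ)/def2-SVP in the gas phase and a barrier is counted from the separated molecules, unless something else is named. The step has a barrier of 18.7 kcal/mol in electronic energy above the separated molecules at ωB97M-V/def2-TZVP//B3LYP-D3(BJ)/def2-SVP in the gas phase. The two partners also form a complex at the reactant end of the path, and this minimum is a second starting point. Counted from there, the calculation gives a barrier of 25.9 kcal/mol in electronic energy above the complex of the two partners at ωB97M-V/def2-TZVP//B3LYP-D3(BJ)/def2-SVP in the gas phase. How far apart do the two zeros lie on the method used for the geometries? Counted from the complex of the two partners the barrier in electronic energy at B3LYP-D3(BJ)/def2-SVP in the gas phase is 9.6 kcal/mol higher than counted from the separated molecules. Keep basis-set superposition in mind: with a double-zeta basis, partners that sit close use each other's basis functions, so the complex and the saddle point both come out a few kcal/mol too low relative to the separated molecules.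

The structures can now stay as they are while the energy method alone changes. With the saddle point and the minima on both sides kept as optimised at B3LYP-D3(BJ)/def2-SVP, the barrier in electronic energy above the separated molecules in the gas phase comes to 13.1 kcal/mol at B3LYP-D3(BJ)/def2-SVP, 12.7 kcal/mol at B3LYP-D3(BJ)/6-31G(d), 14.6 kcal/mol at ωB97X-D/def2-SVP and 18.7 kcal/mol at ωB97M-V/def2-TZVP. Two of these values can be set directly against the value of the geometries' own method. With B3LYP-D3(BJ)/def2-SVP as the reference, B3LYP-D3(BJ)/6-31G(d)//B3LYP-D3(BJ)/def2-SVP moves the barrier, counted from the separated molecules, by no more than 0.4 kcal/mol, in electronic energy in the gas phase: the two values count as about the same. In the second comparison, with B3LYP-D3(BJ)/def2-SVP as the reference, ωB97X-D/def2-SVP//B3LYP-D3(BJ)/def2-SVP gives a barrier, counted from the separated molecules, that is 1.5 kcal/mol higher, in electronic energy in the gas phase.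

What happens to the barrier once a continuum medium surrounds the molecules? For the first model of the first solvent, the barrier, counted from the separated molecules, rises by 5.5 kcal/mol on the way from the gas phase into a conductor-like polarizable continuum model of acetonitrile, at B3LYP-D3(BJ)/def2-SVP, in electronic energy. With the second model, the barrier, counted from the separated molecules, rises by 4.5 kcal/mol on the way from the gas phase into the SMD (solvation model based on density) continuum model of acetonitrile, at B3LYP-D3(BJ)/def2-SVP, in electronic energy. Turning to the other solvent, the barrier, counted from the separated molecules, rises by 3.0 kcal/mol on the way from the gas phase into a conductor-like polarizable continuum model of toluene, at B3LYP-D3(BJ)/def2-SVP, in electronic energy. Its second model completes the set: the barrier, counted from the separated molecules, rises by 2.2 kcal/mol on the way from the gas phase into the SMD (solvation model based on density) continuum model of toluene, at B3LYP-D3(BJ)/def2-SVP, in electronic energy.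

Where the step leads is the last question. The step has a reaction energy of -7.0 kcal/mol in electronic energy between the minima at the two ends of the path at ωB97M-V/def2-TZVP//B3LYP-D3(BJ)/def2-SVP in the gas phase. The path also shows a reaction energy of -3.3 kcal/mol in electronic energy between the minima at the two ends of the path at B3LYP-D3(BJ)/def2-SVP in the gas phase.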